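`Cl[B-:4](Cl)([CH2:9][CH:8]=[CH2:2])[N+:7](C1CC1)=[CH2:5]`

The ring of atoms in which the bonds change has six members at the saddle point, B4, C9, C8, C2, C5 and N7, in the boat form, and the reaction as drawn is `Cl[B-:4](Cl)([CH2:9][CH:8]=[CH2:2])[N+:7](C1CC1)=[CH2:5]>>Cl[B:4](Cl)[N:7](C1CC1)[CH2:5][CH2:2][CH:8]=[CH2:9]`. The step drawn here, read from left to right, is a transfer of the allyl group from boron to the imine carbon within the adduct of an allylborane with an imine, over a ring of six, giving an aminoborane. The reactant is an uncharged molecule that carries two formal charges on neighbouring atoms: B4 bears the negative charge, N7 the positive one, and a bond joins the two. Besides N7, B4 holds two chlorine atoms and the allyl group. That group is attached through its methylene carbon C9 and runs on through C8 to the terminal methylene carbon C2, with the double bond lying between C8 and C2. N7 bears a cyclopropyl group and is double-bonded to the methylene carbon C5, which is the imine carbon of the adduct. The bond C2-C5 forms, and the bond C9-B4 breaks. Within the allyl unit, C2-C8 drops to a single bond and C8-C9 rises to a double bond. N7-C5 drops to a single bond. The product `[CH2:9]=[CH:8][CH2:2][CH2:5][N:7]([B:4](Cl)Cl)C1CC1` has no formal charges. New in it is a four-carbon chain on N7, attached through C5 and ending in a terminal double bond, while B4 now has three bonds, to N7 and the two chlorine atoms. Harmonic frequencies, geometries and energies all come from B3LYP-D3(BJ)/def2-SVP; an ideal gas, 1 atm, 298.15 K; both barriers are heights above the reactant at its lowest located minimum; throughout this class one molecule passes through the saddle point. Zero-point energy, thermal enthalpy and entropy all change on the way up; the first two changes, and minus the temperature times the third, make the electronic barrier a free energy of activation. A correction of +1.9 kcal/mol leads from this step's barrier of 13.8 kcal/mol in electronic energy to 15.7 kcal/mol in free energy. The corrections of 192 counted steps of the class have a median of +1.6 kcal/mol; four fifths lie from +1.0 kcal/mol to +2.4 kcal/mol; the step told here lies inside that range. For a further step of the class: its electronic barrier plus 1.6 kcal/mol, margin 0.8 kcal/mol: enough in at least four of five counted steps. The rule's answer for this step is 15.4 kcal/mol, the calculated barrier 15.7 kcal/mol; they part by 0.3 kcal/mol: inside the margin.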